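Reacting atoms, as drawn. The amine borane `[BH3-:6][NH3+:3]` has H6 on boron B6 and H3 on nitrogen N3, with B6 and N3 directly bonded; B6 bears a formal minus charge and N3 a formal plus charge. The aldehyde `c1coc(C[CH:2]=[O:5])c1` has its carbonyl carbon C2 double-bonded to O5. A methylene group stands next to C2, and that methylene is attached to a furan ring at a carbon beside the ring oxygen.

The whole step as drawn: `[BH3-:6][NH3+:3].c1coc(C[CH:2]=[O:5])c1>>[BH2:6][NH2:3].c1coc(C[CH2:2][OH:5])c1`.

The step drawn here, read from left to right, is a transfer of two hydrogens from an amine borane to a carbonyl group.

Two molecules stand on the product side. One is aminoborane, `[BH2:6][NH2:3]`, with two hydrogens on B6, two on N3, and no formal charge on either atom. The other is the alcohol `c1coc(C[CH2:2][OH:5])c1`, with the furan ring still at the end of its carbon chain. New on this side are H6-C2 and H3-O5. Gone are B6-H6 and H3-N3. C2-O5 drops to a single bond, with O5 now a hydroxyl oxygen carrying the former H3 and C2 a methylene carbon carrying H6. H6 and H3 start on neighbouring atoms, B6 and N3, and end on neighbouring atoms, C2 and O5.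

In this class two molecules become two others; both reaction energies are taken between the separate, relaxed molecules of the two sides, the reactant side's energy being taken off the product side's; the level is B3LYP-D3(BJ)/def2-SVP in the gas phase, for geometries and harmonic frequencies too.

This step's reaction energy: -24.4 kcal/mol in electronic energy, -22.3 kcal/mol with zero-point energy; the correction is +2.1 kcal/mol.

The correction is a change in zero-point energy, the energy that every vibration keeps even at absolute zero: the product side's less the reactant side's.

Taking every class together, over 2,071 computed steps in which two molecules become two others, none larger than 23 non-hydrogen atoms, the correction has a median of +1.2 kcal/mol, and four in five lie between -0.2 kcal/mol and +1.8 kcal/mol; where no class is known, add 1.2 kcal/mol to the electronic reaction energy and keep a margin of 1.4 kcal/mol. A step run backwards has the opposite correction, though, so that estimate holds only for steps like those counted.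

Within the class, over 296 counted steps, the correction has its median at +1.7 kcal/mol; +1.1 kcal/mol to +2.2 kcal/mol holds four of five; this step lies inside that range.

Knowing the class sharpens the estimate: add 1.7 kcal/mol to the electronic reaction energy of a further step to reach the one with zero-point energy, margin 0.6 kcal/mol (how far that range reaches from its median); such a margin covers the correction alone and says nothing of how accurate either reaction energy is.

This step by the coarser rule: -23.2 kcal/mol, against -22.3 kcal/mol from the calculation, a gap of 0.9 kcal/mol, inside that rule's margin of 1.4 kcal/mol.

The class's rule on this step: -24.4 kcal/mol plus 1.7 kcal/mol gives -22.7 kcal/mol, 0.4 kcal/mol from the computed -22.3 kcal/mol, inside the class's margin of 0.6 kcal/mol; on this step the class's rule is the closer of the two.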